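I start with what sits where in `C/[N:6]=[CH:4]/[CH:8]=[C:5](/c1cccc(Cl)c1)[CH3:7]>>C[NH:6]/[CH:4]=[CH:8]\[C:5](c1cccc(Cl)c1)=[CH2:7]`. The nitrogen N6 carries a methyl group and is double-bonded to C4. C4 bears one hydrogen and is joined to C8, and C8 is double-bonded to C5. C5 holds two groups: a phenyl ring with a chlorine meta to the point of attachment, and the methyl carbon C7, which carries the hydrogen H7.

In the drawing, H7-C7 breaks and H7-N6 forms. The chain between those two atoms is rewritten as well: C4-N6 drops to a single bond, C8-C4 rises to a double bond, C5-C8 drops to a single bond and C7-C5 rises to a double bond. The step drawn here, read from left to right, is a [1,5] sigmatropic shift of hydrogen from a methyl group, cis to the imine carbon and facing the lone pair of nitrogen, to the nitrogen of a 1-azadiene, giving a dienamine.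

Anyone planning to make this compound has plain questions. How high is the saddle point between these two structures? Where does the product sit against the reactant? How far does each number differ from level to level?

The saddle point and the minima on both sides were optimised at B3LYP-D3(BJ)/def2-SVP, and every other level here is a single point on those geometries. Energies are given in electronic energy at B3LYP-D3(BJ)/def2-SVP in the gas phase and a barrier is counted from the reactant at its lowest located minimum, unless something else is named.

For this step the calculation finds a barrier of 25.4 kcal/mol above the reactant at its lowest located minimum, in electronic energy at B3LYP-D3(BJ)/def2-SVP in the gas phase. For the two ends of the step it has a reaction energy of 2.9 kcal/mol between the reactant and the product, each at its lowest located minimum, in electronic energy at B3LYP-D3(BJ)/def2-SVP in the gas phase.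

The first single point keeps the basis set of the optimisation and leaves out the dispersion term, and it comes to a barrier of 26.2 kcal/mol above the reactant at its lowest located minimum, in electronic energy at B3LYP/def2-SVP//B3LYP-D3(BJ)/def2-SVP in the gas phase. Beside that barrier stands a reaction energy of 5.1 kcal/mol between the reactant and the product, each at its lowest located minimum, in electronic energy at B3LYP/def2-SVP//B3LYP-D3(BJ)/def2-SVP in the gas phase. At B3LYP-D3(BJ)/def2-SVP, in electronic energy, the D3(BJ) dispersion term moves the barrier, counted from the reactant at its lowest located minimum, by 0.8 kcal/mol: the two values count as about the same.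

Now the basis set changes, with the dispersion term still left out. Here the step costs a barrier of 30.0 kcal/mol above the reactant at its lowest located minimum, in electronic energy at B3LYP/6-31G(d)//B3LYP-D3(BJ)/def2-SVP in the gas phase. The two ends are separated by a reaction energy of 9.4 kcal/mol between the reactant and the product, each at its lowest located minimum, in electronic energy at B3LYP/6-31G(d)//B3LYP-D3(BJ)/def2-SVP in the gas phase. In electronic energy in the gas phase, the change from B3LYP-D3(BJ)/def2-SVP to B3LYP/6-31G(d)//B3LYP-D3(BJ)/def2-SVP raises the barrier, counted from the reactant at its lowest located minimum, by 4.6 kcal/mol.

Two other methods share one basis set, so I take them as a pair. The first of them gives a barrier of 29.3 kcal/mol above the reactant at its lowest located minimum, in electronic energy at M06-2X/def2-TZVP//B3LYP-D3(BJ)/def2-SVP in the gas phase. For the two ends it gives a reaction energy of 3.6 kcal/mol between the reactant and the product, each at its lowest located minimum, in electronic energy at M06-2X/def2-TZVP//B3LYP-D3(BJ)/def2-SVP in the gas phase. In electronic energy in the gas phase, the change from B3LYP-D3(BJ)/def2-SVP to M06-2X/def2-TZVP//B3LYP-D3(BJ)/def2-SVP raises the barrier, counted from the reactant at its lowest located minimum, by 3.9 kcal/mol.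

The second of the pair gives a barrier of 29.5 kcal/mol above the reactant at its lowest located minimum, in electronic energy at ωB97M-V/def2-TZVP//B3LYP-D3(BJ)/def2-SVP in the gas phase. Its figure for the two ends is a reaction energy of 4.1 kcal/mol between the reactant and the product, each at its lowest located minimum, in electronic energy at ωB97M-V/def2-TZVP//B3LYP-D3(BJ)/def2-SVP in the gas phase. In electronic energy in the gas phase, the change from B3LYP-D3(BJ)/def2-SVP to ωB97M-V/def2-TZVP//B3LYP-D3(BJ)/def2-SVP raises the barrier, counted from the reactant at its lowest located minimum, by 4.1 kcal/mol.

One method with a basis set of its own remains, and it gives a barrier of 28.5 kcal/mol above the reactant at its lowest located minimum, in electronic energy at ωB97X-D/6-311+G(d,p)//B3LYP-D3(BJ)/def2-SVP in the gas phase. The two ends stand at a reaction energy of 2.9 kcal/mol between the reactant and the product, each at its lowest located minimum, in electronic energy at ωB97X-D/6-311+G(d,p)//B3LYP-D3(BJ)/def2-SVP in the gas phase. In electronic energy in the gas phase, the change from B3LYP-D3(BJ)/def2-SVP to ωB97X-D/6-311+G(d,p)//B3LYP-D3(BJ)/def2-SVP raises the barrier, counted from the reactant at its lowest located minimum, by 3.1 kcal/mol.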